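A: Which bonds form and break in this step? `[Pd:2](<-[C:6]1N(C(C)=C(C)N1C)C)([Br:1])[C@H:3]([CH2:4]c1cn([C@@H](C2CC2)C)c(=O)c(Nc2c(C)cc(nc2C)C)n1)C(OC)=O>>[PdH:2]<-1(<-[C:6]2N(C)C(C)=C(N2C)C)([Br:1])<-[CH:3](=[CH:4]1c1nc(Nc2c(C)nc(C)cc2C)c(=O)n([C@@H](C2CC2)C)c1)C(=O)OC`

B: In the drawing Pd2-H4 forms while C4-H4 breaks; C4 joins Pd2 as part of the bound alkene.

A: What kind of step is that?

B: As drawn, the step is a beta-hydride elimination at palladium.

A: And what does the metal carry before anything moves?

B: At the start Pd2 bears a tetramethyl imidazolylidene carbene and bromide. At the start H4 and C4 are held by Pd2 in an agostic contact, which the drawing does not show. Pd2 also bonds to C3, which carries a methyl ester, and the neighbouring C4 carries a pyrazinone ring. That ring holds a cyclopropylethyl group on its nitrogen and an amino link to a methylated pyridine.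

A: Where do the numbers come from?

B: The energies and structures rest on OrbMol v2, which is a neural network potential.

A: How much of the cycle does this cover?

B: This is a single step of the cycle, from a complex treated as already formed.

A: A forecaster saw the structures, the kind of step and a remark on the starting form, and no number. It judged the start to be already well along the path, with the C4-H4 bond held in the site opposite bromide and the ring through Pd2, C3, C4 and H4 almost formed, so that nothing had to leave or rotate and only a small barrier remained. It reasoned that the strong carbene donor opposite C3 loosened Pd2-C3 and helped it slip toward a side-on hold, while the ester on C3 tightened that bond and pushed the barrier up a little. The heteroaryl ring on C4 was thought to steady the growing alkene through conjugation and to weaken C4-H4, and bromide, a weak partner opposite the incoming hydrogen, left room for a firm Pd2-H4 bond. For the end it weighed a lost sigma bond and a lost agostic contact against a strong hydride bond and a new alkene contact, with the metal feeding electrons back into the electron-poor alkene opposite the carbene, and it settled on a slightly uphill step. It placed the saddle late, with the hydrogen almost across to the metal, Pd2-H4 near its final length and C4-H4 well stretched.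

B: What did the hydrogen do in the calculation?

A: C4-H4 goes from 1.23 Å in the starting form to 1.66 Å at the top of the barrier. The guess of 1.48 Å for C4-H4 at the saddle turned out 0.18 Å too short. Pd2-H4 runs from 1.56 Å at the top of the barrier to 1.53 Å in the final form. On Pd2-H4 at the transition state the forecaster offered 1.60 Å, which is 0.04 Å too long. The angle C4-H4-Pd2 is 87° at the top of the barrier and 62° in the final form.

B: And the other contacts on the metal?

A: In the starting form Pd2-C4 is 2.27 Å, at the top of the barrier 2.23 Å. Pd2-C3 runs from 2.04 Å in the starting form to 2.13 Å at the top of the barrier and to 2.26 Å in the final form. Pd2-C6 goes from 2.06 Å in the starting form to 2.03 Å at the top of the barrier and to 1.99 Å in the final form. Pd2-Br1 stands at 2.50 Å at the top of the barrier, against 2.44 Å in the starting form and 2.58 Å in the final form.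

B: What happens in the chain that becomes the alkene?

A: The ester stays on C3 and the pyrazinone ring on C4 throughout. C3-C4 stands at 1.41 Å at the top of the barrier, against 1.48 Å in the starting form and 1.36 Å in the final form. The bound alkene ends with its two groups on opposite sides of the double bond. On Pd2, C3 lies opposite C6 at the start and the former H4 opposite Br1 at the end; forms with the ligands rearranged were not computed.

B: Then the energies. What stands behind them?

A: OrbMol v2 imitates ωB97M-V/def2-TZVPD, and a small network taught at this level on like steps corrected its electronic energies.

B: On which scale do they run?

A: The scale is gas-phase electronic energy, from the first minimum. The step crosses a barrier of 1.9 kcal/mol. One initial conformer underlies the barrier. The guess for the barrier, 6.0 kcal/mol, lay 4.1 kcal/mol too high.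

B: And the end of the step?

A: Counted from the start, the final form is 3.6 kcal/mol lower. For the end minus the start the forecast was 3.0 kcal/mol, 6.6 kcal/mol too high.

B: How far can these figures be trusted?

A: One barrier of the step, forward or back, is near the error of the method. The electronic energies contain no zero-point energy, while a hydrogen moves in this step.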